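`C[C:2](=O)/[CH:9]=[C-:1]\[N+:7](C)=[CH:3]/C`

I start with the bonds. C3-C2 forms. C2-C9 breaks. That is what I read off `C[C:2](=O)/[CH:9]=[C-:1]\[N+:7](C)=[CH:3]/C>>C[C:2](=O)[CH:3](C)[N:7](C)[C:1]#[CH:9]`.

What does this mean for the skeleton? In `C/[CH:3]=[N+:7](C)\[C-:1]=[CH:9]/[C:2](C)=O` the acetyl carbon C2 hangs on C9. C9 is doubly bonded to C1, which carries the formal negative charge. C1 is bonded to N7, which carries the formal positive charge and is doubly bonded to C3. In `[CH:9]#[C:1][N:7](C)[CH:3](C)[C:2](C)=O` the acetyl group stands on C3. I note that the acetyl group has moved from one end of the chain C9, C1, N7, C3 to the other end. The other two bonds I take from the drawing as well. C1-C9 is drawn double in the reactant and triple in the product. C3-N7 drops to a single bond. Both formal charges are gone in the product, and C9 ends as the terminal carbon of an alkyne.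

Now I need energies, and I fix the convention once: unless something else is named, an energy here is an electronic energy at B3LYP-D3(BJ)/def2-SVP in the gas phase, and a barrier is counted from the minimum at the reactant end of the path. The saddle point and the minima on both sides of it were optimised at B3LYP-D3(BJ)/def2-SVP. Every other level is a single point on those structures.

My questions are these. What does a change of level do to the barrier of this acetyl shift? By how much does the number differ? I take the levels in turn and commit to each.

I begin by leaving out the dispersion term: going from B3LYP-D3(BJ)/def2-SVP to B3LYP/def2-SVP//B3LYP-D3(BJ)/def2-SVP, in electronic energy in the gas phase, moves the barrier, counted from the minimum at the reactant end of the path, by 0.9 kcal/mol, which counts as about the same.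

Next level: going from B3LYP-D3(BJ)/def2-SVP to M06-2X/def2-TZVP//B3LYP-D3(BJ)/def2-SVP, in electronic energy in the gas phase, raises the barrier, counted from the minimum at the reactant end of the path, by 3.4 kcal/mol.

Third level: going from B3LYP-D3(BJ)/def2-SVP to ωB97M-V/def2-TZVP//B3LYP-D3(BJ)/def2-SVP, in electronic energy in the gas phase, moves the barrier, counted from the minimum at the reactant end of the path, by 0.5 kcal/mol, which counts as about the same.

How high, then, is the barrier itself at each of the four? In the calculation, the barrier in electronic energy above the minimum at the reactant end of the path in the gas phase, always with the saddle point and the minima on both sides as optimised at B3LYP-D3(BJ)/def2-SVP, comes to 34.1 kcal/mol at B3LYP-D3(BJ)/def2-SVP, 35.0 kcal/mol at B3LYP/def2-SVP, 37.5 kcal/mol at M06-2X/def2-TZVP and 34.6 kcal/mol at ωB97M-V/def2-TZVP.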